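Which bonds have to be made and broken in `FC(F)(F)[C:8]1=[C:4](Br)[CH2:2][C:7](=[O:5])[CH2:3]1>>[O+:5]#[C-:7].FC(F)(F)[C:8]([C:4](Br)=[CH2:2])=[CH2:3]`, and how high is the barrier for that change?

The step drawn here, read from left to right, is a cheletropic loss of carbon monoxide from a cyclic ketone to a diene.

Two bonds have to break, C2-C7 and C3-C7, and both are ring bonds at the carbonyl carbon C7. No pair of separate atoms becomes newly bonded: what has to be made lies between atoms that are already neighbours. C2-C4 rises to a double bond, C8-C3 rises to a double bond, and C4-C8 drops to a single bond.

Let us look at where those atoms stand in the reactant `[O:5]=[C:7]1[CH2:2][C:4](Br)=[C:8](C(F)(F)F)[CH2:3]1`. It is a five-membered ring of carbons, running C8, C4, C2, C7, C3 and back to C8. C7 carries the ketone oxygen O5 and has the methylene carbons C2 and C3 as its two ring neighbours. C4 and C8 share the ring's double bond; C4 bears a bromine atom and C8 bears a trifluoromethyl group. C2 and C3 each carry two hydrogens and no other substituent. Neither the bromine atom nor the trifluoromethyl group stands on C7, the atom shared by the two bonds that break.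

C7 and O5 stay bonded and leave as one unit. The double bond between them in the ketone is drawn as a triple bond in carbon monoxide `[C-:7]#[O+:5]`, with a formal negative charge on C7 and a formal positive charge on O5. The ring is gone, and the diene `[CH2:2]=[C:4](Br)[C:8](=[CH2:3])C(F)(F)F` is an open chain of four carbons with methylene ends at C2 and C3.

The geometries come from B3LYP-D3(BJ)/def2-SVP; the barriers, electronic energies in the gas phase, count from the reactant at its lowest located minimum.

The barrier of this step: 55.1 kcal/mol at B3LYP-D3(BJ)/def2-SVP; 51.4 kcal/mol at B3LYP-D3(BJ)/def2-TZVP; the move, -3.7 kcal/mol.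

Eight of ten of the 378 steps of its class computed alike show a move between -4.0 kcal/mol and -2.7 kcal/mol, with a median of -3.5 kcal/mol: this step lies inside that span.

For a next step of this class computed alike: add the class's median to the barrier at B3LYP-D3(BJ)/def2-SVP and allow for 0.8 kcal/mol: so near the sum came to the barrier at B3LYP-D3(BJ)/def2-TZVP in eight of ten or more of these steps.

This step's own sum, 51.6 kcal/mol, misses its barrier at B3LYP-D3(BJ)/def2-TZVP by 0.2 kcal/mol: within the allowance.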